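`C=[C:2](C)[C:6](=O)[NH:3][C:1](=O)O`

The bonds to be made and broken among C1, C2, N3 and C6 are read from the reaction as drawn: `C=[C:2](C)[C:6](=O)[NH:3][C:1](=O)O>>C=[C:2](C)[C:1](=O)O.O=[C:6]=[NH:3]`. Sorted by what happens to the bonds, this step stands with steps that start from one molecule, from two public data sets, recomputed at one level, in which likewise a carbon-carbon bond forms, a carbon-carbon bond breaks, a carbon-nitrogen bond breaks and a carbon-nitrogen single bond becomes a double bond. Membership goes by the changing bonds and by which of them share an atom, not by what else the molecule bears; the largest member has 10 non-hydrogen atoms. The reactant is a single open-chain molecule in which N3 stands between two carbonyl carbons. N3 carries one hydrogen and is bonded to C6 and to C1. C6 bears a doubly bonded oxygen and links N3 to C2, an alkene carbon that carries a methyl group and a double bond to a methylene end. C1 bears a doubly bonded oxygen and a hydroxyl group, and with N3 it forms a carbamic acid group, while C6 with N3 forms an amide group. In the step, C1-C2 forms as the new carbon-carbon bond. C6-C2 breaks, and N3-C1 breaks. N3-C6 rises to a double bond. At the saddle point, C1, C2, C6 and N3 make up a ring of four atoms. One molecule gives two. In methacrylic acid, C2 now bears C1 in place of C6, and C1 bears C2 in place of N3. In isocyanic acid, C6 is doubly bonded to both N3 and its oxygen, and N3 bears the hydrogen and C6 alone. Both barriers count from the minimum at the reactant end of the path, at B3LYP-D3(BJ)/def2-SVP, with geometries and harmonic frequencies of that level, as an ideal gas at 298.15 K and 1 atm; in this class one molecule passes through the saddle point. From electronic to Gibbs free energy a barrier adds three changes: zero-point energy, thermal enthalpy, and entropy times minus the temperature. -3.2 kcal/mol: that is the correction of this step, whose barrier is 81.3 kcal/mol in electronic energy and 78.1 kcal/mol in free energy. Four in five of 151 counted steps of the class show a correction from -4.1 kcal/mol to -1.5 kcal/mol, median -3.0 kcal/mol; this step's correction lies inside that range. With 3.0 kcal/mol taken off, the electronic barrier met the barrier in free energy within 1.5 kcal/mol in at least four of five counted steps; the same serves for a further step of the class. Checked on this step itself: 78.3 kcal/mol from the rule, 78.1 kcal/mol from the calculation, a distance of 0.2 kcal/mol, inside the margin.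

How often such an estimate holds was counted on some computed cases of the class; for further cases it may hold less often.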